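`C/[N+:5]([O-:2])=[CH:9]/c1cccc(Cl)c1.C1[CH:8]=[CH:1]1`

Five atoms make up the ring in which the bonds change at the saddle point: O2, N5 and C9 from one molecule, C8 and C1 from the other. The approach is exo. The three-atom piece belongs to `C/[N+:5]([O-:2])=[CH:9]/c1cccc(Cl)c1`, where N5 bears the formal positive charge and a methyl group, O2 bears the negative charge, and C9 carries the chlorophenyl ring. The two-atom piece is the double bond of `C1[CH:8]=[CH:1]1`, a three-membered carbon ring.

Reading the product `C[N:5]1[O:2][C@@H:1]2C[C@@H:8]2[C@@H:9]1c1cccc(Cl)c1` against these: C9-C8 forms and O2-C1 forms. C9-N5 drops to a single bond, and C8-C1 drops to a single bond as well. The three-membered ring stays intact and ends up fused to the new ring of the product along C8-C1.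

Note on how the energies were obtained: the saddle point and the minima were optimised at B3LYP-D3(BJ)/def2-SVP, and each of the remaining levels is a single point on those geometries. Convention for everything below: barriers are counted from the separated molecules; unless something else is named they are given in electronic energy, in the gas phase, at B3LYP-D3(BJ)/def2-SVP.

Questions for myself. How much does the barrier of this step depend on the level that is named with it? Which way does each shift go, and by how much?

Shifts, one level after another. Going from B3LYP-D3(BJ)/def2-SVP to M06-2X/def2-TZVP//B3LYP-D3(BJ)/def2-SVP, in electronic energy in the gas phase, raises the barrier, counted from the separated molecules, by 5.9 kcal/mol. Next in the list, going from B3LYP-D3(BJ)/def2-SVP to PBE0-D3(BJ)/def2-SVP//B3LYP-D3(BJ)/def2-SVP, in electronic energy in the gas phase, moves the barrier, counted from the separated molecules, by 0.8 kcal/mol, which counts as about the same. For the remaining one, going from B3LYP-D3(BJ)/def2-SVP to ωB97X-D/def2-SVP//B3LYP-D3(BJ)/def2-SVP, in electronic energy in the gas phase, raises the barrier, counted from the separated molecules, by 2.3 kcal/mol.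

Now the barriers themselves, same order of levels: on the geometries optimised at B3LYP-D3(BJ)/def2-SVP, the saddle point's and those of the minima on both sides, the barrier in electronic energy above the separated molecules in the gas phase comes to 4.2 kcal/mol at B3LYP-D3(BJ)/def2-SVP, 10.0 kcal/mol at M06-2X/def2-TZVP, 3.4 kcal/mol at PBE0-D3(BJ)/def2-SVP and 6.5 kcal/mol at ωB97X-D/def2-SVP.

What about the energy of the whole step? At the geometry's own level the calculation gives a reaction energy of -50.2 kcal/mol in electronic energy between the separate, relaxed molecules of the two sides at B3LYP-D3(BJ)/def2-SVP in the gas phase. The single points then yield a reaction energy of -52.7 kcal/mol in electronic energy between the separate, relaxed molecules of the two sides at M06-2X/def2-TZVP//B3LYP-D3(BJ)/def2-SVP in the gas phase. After that comes a reaction energy of -58.1 kcal/mol in electronic energy between the separate, relaxed molecules of the two sides at PBE0-D3(BJ)/def2-SVP//B3LYP-D3(BJ)/def2-SVP in the gas phase. The list closes with a reaction energy of -58.4 kcal/mol in electronic energy between the separate, relaxed molecules of the two sides at ωB97X-D/def2-SVP//B3LYP-D3(BJ)/def2-SVP in the gas phase.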